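`C=C[C:7]#[N+:3][O-:6].C/[CH:2]=[N:4]/c1ccc(Cl)cc1>>C=C[C:7]1=[N:3][O:6][C@H:2](C)[N:4]1c1ccc(Cl)cc1`

`C[C:7]#[N+:3][O-:6].C/[CH:2]=[N:4]/c1ccc(Cl)cc1>>C[C:7]1=[N:3][O:6][C@H:2](C)[N:4]1c1ccc(Cl)cc1`

As drawn, from left to right, either reaction is a 1,3-dipolar cycloaddition of a nitrile oxide to an imine.

The one change between these two drawings sits on C7 of the nitrile oxide: the vinyl member has a vinyl group there, the methyl member a methyl group. C7 gains a bond in the reaction, so the changed group stands directly on a reacting atom. The nitrile oxide reacts through the three-atom chain C7, N3 and O6, with a formal plus charge on N3 and a formal minus charge on O6. The partner is the same molecule in both members: an imine whose C2 carries a hydrogen and a methyl group of its own, and whose N4 carries a para-chlorophenyl ring. Two bonds form, C7-N4 and O6-C2, and they close the ring. N4-C2 drops to a single bond. C7-N3, drawn triple in the nitrile oxide, is drawn double in the product. The formal charges are gone from the product drawing. Each product is a neutral five-membered ring made of C7, N3, O6, C2 and N4, with C2 now a stereocentre. In the vinyl member, the carbon-carbon double bond of the vinyl group stays as drawn in the product.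

At 1.0 kcal/mol or less a gap counts as too close to call; one set of geometries, from B3LYP-D3(BJ)/def2-SVP, serves both kinds of energy, and the harmonic frequencies come from there too; the level and the medium stay the same throughout: B3LYP-D3(BJ)/def2-SVP, in the gas phase; a barrier means, for both members, the height above the separated molecules; a zero-point-corrected energy holds the electronic energy and the zero-point energy of the harmonic vibrations.

In electronic energy, the vinyl member has a barrier of 3.9 kcal/mol and the methyl member one of 5.6 kcal/mol, a gap of 1.7 kcal/mol with the vinyl member as the lower.

The barriers in the zero-point-corrected energy are 5.0 kcal/mol for the vinyl member and 6.7 kcal/mol for the methyl member; the vinyl member's is the lower by 1.7 kcal/mol.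

The barriers move by +1.1 kcal/mol for the vinyl member and by +1.1 kcal/mol for the methyl member between electronic energy and the zero-point-corrected energy; the gap, the methyl member's barrier less the vinyl member's, stays at +1.7 kcal/mol: unchanged to the tenth.

For the 70 pairs counted in this class, which 61 reactions make up, barriers move by 1.0 kcal/mol in the median, gaps by 0.4 kcal/mol, each taken without its sign; in eight of ten pairs the gap moves by 0.7 kcal/mol at most; 59 of the pairs have a gap that is called in electronic energy: in the zero-point-corrected energy the order is kept in 58 of these, turned round in none and too close to call in 1; this pair is one of those counted.

If a further pair of this class is in question, the gap in the zero-point-corrected energy is estimated as the gap in electronic energy, plus or minus 0.7 kcal/mol in eight cases of ten; a single barrier is another matter: its median move, 1.0 kcal/mol, is at least twice the gap's, 0.4 kcal/mol; how true the harmonic treatment is lies outside these numbers.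

The gap of this pair moves by 0.0 kcal/mol, which lies within the 0.7 kcal/mol that covers eight cases of ten; the pair's order holds: the vinyl member has the lower barrier in electronic energy and in the zero-point-corrected energy.

How often such an estimate holds was counted on some computed cases of the class; for further cases it may hold less often.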